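The question is which bonds change in `NC[C:9](=O)[C:4](=[O:3])[NH:1]O>>[O+:3]#[C-:4].NC[C:9](=O)[NH:1]O`, and how far the barrier of this step is corrected. The reactant `NC[C:9](=O)[C:4](=[O:3])[NH:1]O` has two adjacent carbonyl carbons: C9 carries a ketone oxygen and an aminomethyl group, and C4 carries O3 and the nitrogen N1, which bears one hydrogen and a hydroxyl group. The class of this step gathers steps that start from one molecule, drawn from a public data set and recomputed at one level, in each of which, as here, a carbon-nitrogen bond forms, a carbon-carbon bond breaks, a carbon-nitrogen bond breaks and a carbon-oxygen double bond becomes a triple bond. In the steps of one class the same bonds change and the same ones share an atom; the members have at most 10 non-hydrogen atoms.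

C9 and C4 are joined directly, and N1 stands one bond from C4 and two bonds from C9. Between these atoms one bond forms, N1-C9, and two break, C9-C4 and N1-C4, all in the same step. O3 becomes the sole partner of C4, and C4-O3 rises to a triple bond. At the saddle point N1, C4 and C9 form a three-membered ring, with O3 outside it. The step gives two molecules. One is carbon monoxide, `[C-:4]#[O+:3]`, drawn with a negative charge on C4 and a positive charge on O3. The other, `NC[C:9](=O)[NH:1]O`, is a hydroxamic acid whose new bond is N1-C9: C9 now bears N1 in place of C4, beside its carbonyl oxygen and the aminomethyl group.

Both barriers count from the minimum at the reactant end of the path, at B3LYP-D3(BJ)/def2-SVP in the gas phase, with geometries and harmonic frequencies of that level; in this class one molecule passes through the saddle point. Vibrations keep half a quantum each even at absolute zero: the zero-point energy; its change on the way to the saddle point goes into the barrier. The electronic barrier of this step, 59.2 kcal/mol, becomes 57.2 kcal/mol with zero-point energy: the correction amounts to -2.0 kcal/mol. 61 steps counted for the class: a median correction of -3.0 kcal/mol, four in five between -3.6 kcal/mol and -2.3 kcal/mol; this step's correction lies over that range. A margin of 0.7 kcal/mol around the electronic barrier less 3.0 kcal/mol took in at least four in five of these steps: keep it for a further step. Applied here the rule yields 56.2 kcal/mol, the calculation 57.2 kcal/mol; that leaves 1.0 kcal/mol, which is outside the margin.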